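`[H]/[O+]=[N:1]\[N:2](C(C)(C)C)[O-:9].[H][H]`

Question: how high is the barrier for the addition of dihydrogen across N1 and O9 of `[H]/[O+]=[N:1]\[N:2](C(C)(C)C)[O-:9]`, and what does the transition state look like?

On seeing the structures, the forecaster thought of a splitting of dihydrogen between two sites of opposite character in one molecule. It reasoned that N1 should be the electrophilic end and would take up a hydrogen of hydride character. It reasoned likewise that O9 should be the basic end and would take up a proton. The forecaster pictured the dihydrogen molecule polarised between these two sites, and it expected the bond between the two hydrogen atoms to give way in the same motion. The forecaster argued that dihydrogen would have to be stretched before any charge could flow, so that the reaction should cost a climb. Against that, the forecaster judged the driving force to be good, because a charge-separated molecule would become a neutral one, and it inferred that the saddle point should lie midway between the two ends of the path. For the lengths, the forecaster reasoned that the transfer to N1 should still show a long contact, while it expected the transfer to O9 to have come somewhat closer to a finished bond.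

Now the structures as drawn. The whole change is `[H]/[O+]=[N:1]\[N:2](C(C)(C)C)[O-:9].[H][H]>>CC(C)(C)[N:2]([OH:9])[NH:1]O`. To fix the names, partner A is `[H]/[O+]=[N:1]\[N:2]([O-:9])C(C)(C)C`, which bears N1, N2 and O9, and partner B is `[H][H]`, which bears Ha and Hb. O9 carries a formal negative charge and sits on N2, which also bears the tert-butyl group. N1 is the neighbour of N2 and is drawn with a double bond to a protonated oxygen. In the product `CC(C)(C)[N:2]([OH:9])[NH:1]O` both oxygen atoms are parts of hydroxy groups and both nitrogen atoms have single bonds only. O9-Ha forms, N1-Hb forms, and Ha-Hb breaks. The reacting atoms N1, N2, O9, Ha and Hb make up a ring of five atoms at the transition state.

The geometry of the saddle point comes next. On the oxygen side, the optimised structure has an O9-Ha distance of 1.33 Å at the transition state, against an O9-Ha distance of 0.98 Å at the product end of the path. For this contact, the blind forecast of 1.30 Å for O9-Ha at the transition state was 0.03 Å too short, which counts as a hit. On the nitrogen side the calculation finds an N1-Hb distance of 1.50 Å, against an N1-Hb distance of 1.03 Å at the product end of the path. The blind forecast of 1.45 Å for N1-Hb at the transition state was 0.05 Å too short, which counts as a hit. The dihydrogen molecule itself begins with an Ha-Hb distance of 0.76 Å at the reactant end of the path and shows an Ha-Hb distance of 1.03 Å at the transition state.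

How far have the bonds come? A word on the measures: the charges are IAO charges and the bond orders are of Wiberg's kind, in the IAO basis, at B3LYP-D3(BJ)/def2-SVP. By these measures O9-Ha stands at 51% of its change in bond order at the transition state, and N1-Hb stands at 47% of its change in bond order. For the bond of dihydrogen, Ha-Hb stands at 55% of its change in bond order. Over all of them, on average the three forming and breaking bonds stand at 51% of their change in bond order. As for the course of the path, along the path the bonds change in one stage. Regarding the place of the saddle point, the blind forecast that the transition state would be central holds: the transition state is central.

What remains is the energy, and its convention is stated once: the level is ωB97M-V/def2-TZVP//B3LYP-D3(BJ)/def2-SVP in the gas phase and the energies are given in electronic energy, unless something else is named; a barrier is counted from the complex of the two partners. The minima at the two ends are linked by a reaction energy in electronic energy between the minima at the two ends of the path at ωB97M-V/def2-TZVP//B3LYP-D3(BJ)/def2-SVP in the gas phase that comes to -5.1 kcal/mol. What does it cost to bring each molecule into shape? Partner A requires 38.3 kcal/mol of electronic energy to distort partner A into its transition-state shape at B3LYP-D3(BJ)/def2-SVP in the gas phase. Partner B requires 18.2 kcal/mol of electronic energy to distort partner B into its transition-state shape at B3LYP-D3(BJ)/def2-SVP in the gas phase. Set against these costs is an electronic interaction energy of -10.2 kcal/mol between the two distorted partners at the transition state at B3LYP-D3(BJ)/def2-SVP in the gas phase. From the free molecules the climb comes out as a 46.4 kcal/mol barrier in electronic energy above the separated molecules at B3LYP-D3(BJ)/def2-SVP in the gas phase. The answer to the question is a 49.7 kcal/mol barrier in electronic energy above the complex of the two partners at ωB97M-V/def2-TZVP//B3LYP-D3(BJ)/def2-SVP in the gas phase. On this height, the blind forecast of 28.0 kcal/mol for the barrier in electronic energy above the complex of the two partners at ωB97M-V/def2-TZVP//B3LYP-D3(BJ)/def2-SVP in the gas phase was 21.7 kcal/mol too low.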